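`c1(Cl)ccc(nn1)N1CCC(CC1)CCOc1ccc(cc1)[CH:3]=[O:4].N1(c2c(C)cc(C)cc2C)[C:5]N2C(CCC2)=N1.CO`

C3-C5 and O4-C3 are the bonds to examine in `c1(Cl)ccc(nn1)N1CCC(CC1)CCOc1ccc(cc1)[CH:3]=[O:4].N1(c2c(C)cc(C)cc2C)[C:5]N2C(CCC2)=N1.CO>>c1(c(C)cc(C)cc1C)-[n+]1nc2CCCn2[c:5]1[C@@H:3](c1ccc(OCCC2CCN(c3ccc(Cl)nn3)CC2)cc1)[O-:4].CO`. C3-C5 forms: C3 is the aldehyde carbon of the substrate, and C5 is the carbene carbon of the mesityltriazolylidene. O4-C3 drops to a single bond. The methanol stands unchanged on both sides as drawn. The step is an addition of an N-heterocyclic carbene to an aldehyde, with methanol beside the oxygen.

What do the drawn structures place at the reacting atoms? C3 carries one hydrogen and a benzene ring whose para position holds the ether oxygen of the side chain. C5 stands between two nitrogens of a five-membered ring, and one of these nitrogens bears the mesityl group. In the product O4 has a formal negative charge, and the nitrogen bearing the mesityl group has a formal positive one.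

The drawings say nothing about the saddle point, and several things have to be known. How close do C3 and C5 stand there, and what length does the new bond have in the product? The optimised structure has C3-C5 of length 2.04 Å in the transition state, against a C3-C5 distance of 1.55 Å at the product end of the path.

A distance alone leaves a gap: how much bonding goes with it, and how much double-bond character does O4-C3 keep? GFN2-xTB provided the bond orders, of Wiberg's kind. The computation shows a bond order of 0.40 for C3-C5 at the saddle point, beside a bond order of 1.53 for O4-C3.

Energy is a separate question. How high does the saddle point stand, and how do the two sides compare? OrbMol v2 (a neural network potential) gave both energies and geometries. The potential imitates ωB97M-V/def2-TZVPD. A small network trained on related steps at the potential's target DFT level corrected the electronic energies. Gas-phase free energy (Grimme's treatment of low modes, 1 atm and 298 K) is meant, counted from the minimum on the reactant side; in that minimum the molecules lie together as one complex. Computed for this step is a barrier of 8.0 kcal/mol. The step also carries a 1.3 kcal/mol reaction energy, from one end of the path to the other, with the products together as one complex. A single arrangement and conformer of the partners was followed, and a lower one may exist. Not drawn is a hydrogen bond at all three points, from a hydroxyl hydrogen of the methanol to O4. The thermal terms stem from the uncorrected potential.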